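I start with what is drawn. One partner is `[CH:2]#[N+:9][O-:1]`: three heavy atoms in a chain, C2 with one hydrogen, N9 with a formal positive charge, O1 with a formal negative charge. The other is `C[C:6](C)=[CH2:7]`. Here C6 carries two methyl groups and C7 carries two hydrogens. The two ends of the chain are C2 and O1, and the two alkene carbons are C6 and C7. A ring can close in two ways.

I write out the fork. On the substituted carbon at oxygen path, the new bonds are C2-C7 and O1-C6, and the product is `C[C:6]1(C)[O:1][N:9]=[CH:2][CH2:7]1`. On the substituted carbon at carbon path, the new bonds are C2-C6 and O1-C7, and the product is `C[C:6]1(C)[CH:2]=[N:9][O:1][CH2:7]1`. Both products are five-membered rings as drawn. In each, the bond between C6 and C7 drops to a single bond, and the triple bond between C2 and N9 drops to a double bond. What differs is the neighbour of the dimethyl carbon: O1 in one ring, C2 in the other.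

What would one say from the structures alone? The forecaster pictured C2 as the electrophilic end of the chain and O1 as the nucleophilic end. It reasoned that the two methyl groups should push electron density toward C7. The forecaster thought that C7 would also be the open end of the double bond. A bond from C2 to the dimethyl carbon should then be the demanding one, and the forecaster argued that it would pair the electrophilic carbon with the wrong alkene carbon. The small O1 was expected to sit well on C6. The forecaster expected that the substituted carbon at oxygen path would have the smaller barrier by a clear gap.

I fix the convention before any energy: energies are given in electronic energy at ωB97M-V/def2-TZVP//B3LYP-D3(BJ)/def2-SVP in the gas phase, unless something else is named, and a barrier is counted from the separated molecules. On the ordering of the two barriers, the blind forecast that the substituted carbon at oxygen path would have the lower barrier holds: the barrier in electronic energy above the separated molecules at ωB97M-V/def2-TZVP//B3LYP-D3(BJ)/def2-SVP in the gas phase on the substituted carbon at carbon path, 18.6 kcal/mol, is higher than that on the substituted carbon at oxygen path, 14.3 kcal/mol. The blind forecast of 3.0 kcal/mol for the gap by which the substituted carbon at oxygen path would lie below the other, both barriers taken in electronic energy above the separated molecules at ωB97M-V/def2-TZVP//B3LYP-D3(BJ)/def2-SVP in the gas phase, came out 1.3 kcal/mol too small, which counts as a hit.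

Now I state the gap itself. By the computed energies, the barrier in electronic energy above the separated molecules at ωB97M-V/def2-TZVP//B3LYP-D3(BJ)/def2-SVP in the gas phase of the substituted carbon at carbon path lies 4.3 kcal/mol above that of the substituted carbon at oxygen path. As the verdict, the substituted carbon at oxygen path is favoured over the substituted carbon at carbon path, of the paths computed.

Next I ask where the products lie. For the two rings, the reaction energy in electronic energy between the separate, relaxed molecules of the two sides at ωB97M-V/def2-TZVP//B3LYP-D3(BJ)/def2-SVP in the gas phase on the substituted carbon at oxygen path, -51.3 kcal/mol, is lower than that on the substituted carbon at carbon path, -46.2 kcal/mol.

Now the transition states. In each, the reacting atoms form a ring of five atoms. I need a measure for how far bonds have come: the bond orders are of Wiberg's kind, in the IAO basis, at B3LYP-D3(BJ)/def2-SVP. I take the substituted carbon at oxygen path and look at its two new bonds: C2-C7 stands at 30% of its change in bond order at the transition state of the substituted carbon at oxygen path, and O1-C6 stands at 19% of its change in bond order. I turn to the substituted carbon at carbon path: C2-C6 stands at 31% of its change in bond order at the transition state of the substituted carbon at carbon path, and O1-C7 stands at 25% of its change in bond order. Setting the averages side by side, the mean share of their change in bond order that the two forming bonds have made at the transition state of the substituted carbon at oxygen path, 24%, and that at the transition state of the substituted carbon at carbon path, 28%, are about the same. On the position along the path, the transition state is early in both paths.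

How evenly do all the changing bonds move? By that measure, the synchronicity at the transition state of the substituted carbon at carbon path, 0.88, is larger than that at the transition state of the substituted carbon at oxygen path, 0.78.

One check remains, the barriers at the level of the geometries. There, the barrier in electronic energy above the separated molecules at B3LYP-D3(BJ)/def2-SVP in the gas phase on the substituted carbon at carbon path, 14.1 kcal/mol, is higher than that on the substituted carbon at oxygen path, 9.6 kcal/mol.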